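I begin with what the forecaster could see. It had the two drawn structures, the list of bonds that change, and the questions. It had no number from any calculation. I put myself in the same seat and read the drawing.

The reactant is `C=[C:3]([CH:4]=O)[C:9](N)=[C:8](N)N`. C3 carries a terminal methylene group, the formyl carbon C4, and C9. C9 carries one amino group and is doubly bonded to C8. C8 carries two amino groups. The product is `C=[C:3]=[C:9](N)[C:8](N)(N)[CH:4]=O`. I compare atom by atom. C4 has left C3 and now sits on C8. So C3-C4 breaks. C8-C4 forms. C9-C8 drops to a single bond. C9-C3 rises to a double bond. C3 then has two double bonds, one to the methylene end and one to C9. The reacting atoms C3, C9, C8 and C4 make a ring of four atoms at the saddle point. That is the whole step: a formyl group moves two atoms along the chain.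

Now the reasoning of the forecaster. The forecaster reasoned that the reactant is stabilised by conjugation of the formyl group with the rest of the chain. It reasoned that the product gives this conjugation up, so the step should cost energy. From that the forecaster inferred a late transition state that would look like the product. The forecaster thought the amino groups would enrich the C9-C8 double bond with electrons, so that the new bond could begin to form while the old one was still in place. The forecaster argued that the carbonyl oxygen could assist the migrating carbon. Even so, it expected a demanding shift, since conjugation would be lost and C8 would become tetrahedral. For the geometry, the forecaster pictured the old bond to C4 as strongly stretched, and it expected the new bond to C4 to be the shorter of the two.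

I move on to the calculation, geometry before energy. The formyl carbon starts with C3-C4 at 1.49 Å at the reactant end of the path. At the saddle point the calculation gives 1.71 Å for C8-C4 and 1.77 Å for C3-C4 at the transition state. The new bond ends as C8-C4 at 1.54 Å at the product end of the path.

Lengths alone do not tell me how much bonding there is. I need a convention: by bond order is meant the Wiberg bond order in the IAO basis, by charge the IAO charge, at B3LYP-D3(BJ)/def2-SVP. With that, the calculation gives a bond order of 0.67 for C8-C4 at the transition state and a bond order of 0.62 for C3-C4. In terms of progress, C8-C4 has covered 73% of the way to its product bond order, and C3-C4 has covered 42% of the way to its product bond order. Over both bonds, the two forming and breaking bonds have made 57% of their change in bond order on average. The chain itself shows a bond order of 1.16 for C9-C3 and a bond order of 1.00 for C9-C8. As for the course of the path, the path has a single stage.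

How high is the climb? The convention for energies: barriers are counted from the minimum at the reactant end of the path; unless something else is named they are given in electronic energy, in the gas phase, at ωB97M-V/def2-TZVP//B3LYP-D3(BJ)/def2-SVP. The calculation gives a barrier of 52.8 kcal/mol in electronic energy above the minimum at the reactant end of the path at ωB97M-V/def2-TZVP//B3LYP-D3(BJ)/def2-SVP in the gas phase. The far side of the step lies at a reaction energy of 18.2 kcal/mol in electronic energy between the minima at the two ends of the path at ωB97M-V/def2-TZVP//B3LYP-D3(BJ)/def2-SVP in the gas phase.

Now I go through the verdicts, item by item. On the barrier: the blind forecast of 40.0 kcal/mol for the barrier in electronic energy above the minimum at the reactant end of the path at ωB97M-V/def2-TZVP//B3LYP-D3(BJ)/def2-SVP in the gas phase came out 12.8 kcal/mol too low. On the place of the saddle point along the path: the blind forecast that the transition state would be late does not hold: the saddle point is central. On the new bond: the blind forecast of 1.95 Å for C8-C4 at the transition state came out 0.24 Å too long. On the old bond: the forecast of 2.20 Å for C3-C4 came out 0.43 Å too long.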